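`[H]/[N:6]=[CH:1]\N.O=[CH:3][CH3:2]`

On one side stands an amidine, whose C1 bears an amino group and a hydrogen and is doubly bonded to N6, which bears a hydrogen of its own; on the other stands acetaldehyde, whose carbonyl carbon C3 bears a hydrogen and the methyl carbon C2: `[H]/[N:6]=[CH:1]\N.O=[CH:3][CH3:2]>>N[CH:1]([NH:6][CH:3]=O)[CH3:2]`. The class of this step gathers steps that start from two molecules, drawn from a public data set and recomputed alike, in each of which, as here, a carbon-carbon bond forms, a carbon-nitrogen bond forms, a carbon-carbon bond breaks and a carbon-nitrogen double bond becomes a single bond. For the class it counts which bonds change and which of them share an atom, nothing else in the molecules; no member has more than 10 non-hydrogen atoms. Among the groups on C1 and C3, the methyl group of the aldehyde is the one carbon substituent, and it is the group that changes places. C2-C3 breaks, which takes the methyl group off the carbonyl carbon, and C1-C2 forms, which puts it on the amidine carbon. N6-C3 forms, joining the amidine nitrogen to the carbonyl carbon. C1-N6 drops to a single bond. At the saddle point the reacting atoms C1, N6, C3 and C2 form a ring of four atoms, in which C2 and N6 each link C1 to C3. The product has two new bonds: C1 is now a saturated carbon bearing the methyl group, and N6 now bears a formyl group, which makes that end of the molecule a formamide. The geometries come from B3LYP-D3(BJ)/def2-SVP; the barriers, electronic energies in the gas phase, count from the separated molecules. Between B3LYP-D3(BJ)/def2-SVP and ωB97M-V/def2-TZVP this step's barrier moves by +5.0 kcal/mol: from 55.7 kcal/mol to 60.7 kcal/mol. Its class, 44 steps computed alike, has a median of +5.5 kcal/mol for that change, with eight of ten from +3.4 kcal/mol to +7.5 kcal/mol: this step lies inside that span. For a next step of this class computed alike: add the class's median to the barrier at B3LYP-D3(BJ)/def2-SVP and allow for 2.1 kcal/mol: in eight of ten or more of these steps the sum lay that near the barrier at ωB97M-V/def2-TZVP. With nothing added this step's barriers at B3LYP-D3(BJ)/def2-SVP and at ωB97M-V/def2-TZVP lie 5.0 kcal/mol apart; adding the median gives 61.2 kcal/mol and leaves 0.5 kcal/mol: within the allowance. The 44 steps counted include this step.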